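Five atoms make up the ring in which the bonds change, and the drawn reaction names them: `C/[N:5]=[N+:8](\C)[N-:9]C1CC1.[CH:4]#[CH:1]>>C[N:5]1[N:8](C)[N:9](C2CC2)[CH:1]=[CH:4]1`. As drawn, from left to right, this step is a 1,3-dipolar cycloaddition of an azimine to an alkyne.

As a synthetic chemist, I read the left side as a chain of three nitrogens, N5, N8 and N9, with a methyl group on N5, another methyl group on N8 and a cyclopropyl ring on N9. Its partner is the bare alkyne, with its two carbons, C4 and C1. N8 carries the plus charge and N9 the minus charge. Two bonds form, N5-C4 and N9-C1, and they tie the ends of the nitrogen chain to the ends of the alkyne. N5-N8 drops to a single bond. C4-C1 is drawn triple on the left and double on the right. The product is a five-membered ring with both formal charges gone.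

Anyone planning this step wants one figure for the climb, and that figure opens some questions. How high is the saddle point? From which starting point is it counted? How far does the figure move when the method changes and the atoms stay put?

Terms come before numbers: unless something else is named, an energy here is an electronic energy at ωB97M-V/def2-TZVP on geometries from B3LYP-D3(BJ)/def2-SVP in the gas phase, and a barrier is counted from the separated molecules. For this pair, the calculation gives a barrier in electronic energy above the separated molecules at ωB97M-V/def2-TZVP//B3LYP-D3(BJ)/def2-SVP in the gas phase that comes to 16.0 kcal/mol.

The two partners also form a complex at the reactant end of the path, and that minimum is a second starting point. The same saddle point then carries a barrier in electronic energy above the complex of the two partners at ωB97M-V/def2-TZVP//B3LYP-D3(BJ)/def2-SVP in the gas phase that comes to 19.8 kcal/mol. How far apart do the two zeros lie? Counted from the complex of the two partners the barrier in electronic energy at B3LYP-D3(BJ)/def2-SVP in the gas phase is 4.9 kcal/mol higher than counted from the separated molecules. The depth of the complex is no sharp number here: in a double-zeta basis close partners borrow each other's basis functions, and that lowers both the complex and the transition state by a few kcal/mol against the separated molecules.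

Now keep every atom where the optimisation left it and change only the method. The barrier in electronic energy above the separated molecules in the gas phase, always with the saddle point and the minima on both sides as optimised at B3LYP-D3(BJ)/def2-SVP, comes to 11.8 kcal/mol at B3LYP-D3(BJ)/def2-SVP, 12.1 kcal/mol at M06-2X/6-31G(d), 16.9 kcal/mol at ωB97X-D/6-311+G(d,p), 18.3 kcal/mol at ωB97X-D/def2-TZVP and 16.0 kcal/mol at ωB97M-V/def2-TZVP. Each of these can be set against the level that made the geometries. For the first comparison, going from B3LYP-D3(BJ)/def2-SVP to M06-2X/6-31G(d)//B3LYP-D3(BJ)/def2-SVP, in electronic energy in the gas phase, moves the barrier, counted from the separated molecules, by 0.3 kcal/mol, which counts as about the same. Next in line, going from B3LYP-D3(BJ)/def2-SVP to ωB97X-D/6-311+G(d,p)//B3LYP-D3(BJ)/def2-SVP, in electronic energy in the gas phase, raises the barrier, counted from the separated molecules, by 5.1 kcal/mol. In the third comparison, going from B3LYP-D3(BJ)/def2-SVP to ωB97X-D/def2-TZVP//B3LYP-D3(BJ)/def2-SVP, in electronic energy in the gas phase, raises the barrier, counted from the separated molecules, by 6.5 kcal/mol.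

Where does the step lead once the ring has closed? The path ends with a reaction energy of -45.1 kcal/mol in electronic energy between the minima at the two ends of the path at B3LYP-D3(BJ)/def2-SVP in the gas phase. The step also shows a reaction energy of -46.0 kcal/mol in electronic energy between the minima at the two ends of the path at ωB97M-V/def2-TZVP//B3LYP-D3(BJ)/def2-SVP in the gas phase.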